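Bonds to make and break in `CO[C:2]1=[C:9]([Si](C)(C)C)[CH2:8][C:3](=O)[O:1][CH2:5]1>>CO[C:2]([C:9]([Si](C)(C)C)=[CH2:8])=[CH2:5].O=[C:3]=[O:1]`: C8-C3 and C5-O1 are the two that break, and no new link joins atoms that were apart in the reactant; the rest of the change sits in bond orders. The step drawn here, read from left to right, is a retro-hetero-Diels-Alder loss of carbon dioxide from a 3,6-dihydro-2-pyranone to a diene.

The reactant is a six-membered ring, read round as C2, C9, C8, C3, O1, C5 and back to C2. C2 and C9 carry the one double bond of the ring. C2 bears a methoxy group and C9 a trimethylsilyl group, and neither of these two carbons carries a hydrogen. C8 is a methylene between C9 and the carbonyl carbon C3. C3 holds its carbonyl oxygen outside the ring and is joined to the ring oxygen O1: this part of the ring is a cyclic ester. C5 is the second methylene, between O1 and C2.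

Breaking C8-C3 and C5-O1 cuts the ring in two places and frees C3, O1 and the carbonyl oxygen as carbon dioxide, `O=[C:3]=[O:1]`, where O1-C3 rises to a double bond. The four carbons C5, C2, C9 and C8 stay joined as an open chain, the diene `[CH2:5]=[C:2](OC)[C:9](=[CH2:8])[Si](C)(C)C`. In it C8-C9 rises to a double bond, C2-C5 rises to a double bond and C9-C2 drops to a single bond, which leaves C5 and C8 as methylene ends, with the methoxy group still on C2 and the trimethylsilyl group still on C9.

Electronic energies in the gas phase, barriers from the reactant at its lowest located minimum; both levels on geometries from B3LYP-D3(BJ)/def2-SVP. -1.7 kcal/mol: by so much this step's barrier moves from B3LYP/def2-SVP, 40.0 kcal/mol, to B3LYP-D3(BJ)/def2-SVP, 38.3 kcal/mol. Of its class 476 steps are computed alike: for them that move has a median of -1.0 kcal/mol, and eight of ten lie between -1.7 kcal/mol and -0.1 kcal/mol: this step lies at the lower edge of that span. In eight of ten or more of these steps the class's median, added to the barrier at B3LYP/def2-SVP, gave the barrier at B3LYP-D3(BJ)/def2-SVP to within 0.9 kcal/mol: on a next step of the class computed alike allow for that much. For this step the sum is 39.0 kcal/mol and the barrier at B3LYP-D3(BJ)/def2-SVP 38.3 kcal/mol: 0.7 kcal/mol apart, within the allowance.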